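Bonds to make and break in `[CH:6]#[CH:8].CC[S:7][OH:2]>>CC[S@:7]([CH:8]=[CH2:6])=[O:2]`: C6-H2 and C8-S7 form, O2-H2 breaks. The step drawn here, read from left to right, is a syn addition of a sulfenic acid to an alkyne over five centres, giving the vinyl sulfoxide. The alkyne `[CH:6]#[CH:8]` is unsubstituted: C6 and C8 are joined by the triple bond, and each carries one hydrogen. The sulfenic acid `CC[S:7][OH:2]` has an ethyl group on S7, a single bond from S7 to O2, and H2 on O2. C6-C8 drops to a double bond. New in the product `[CH2:6]=[CH:8][S@:7](=[O:2])CC` is the vinyl group on S7, attached through C8, with C6 as its methylene end bearing H2. O2 now stands on S7 as a double-bonded oxygen with no hydrogen, and S7 is drawn with a defined configuration. Barriers from the separated molecules, in electronic energy, in the gas phase, on geometries optimised at B3LYP-D3(BJ)/def2-SVP. At M06-2X/def2-TZVP this step's barrier is 13.5 kcal/mol, at ωB97M-V/def2-TZVP 13.3 kcal/mol: a move by -0.2 kcal/mol. Over 338 steps of the class, computed alike, that change has a median of -0.6 kcal/mol; its middle eight tenths run from -1.1 kcal/mol to -0.3 kcal/mol: this step lies over the upper end of that span. On a next step computed alike the M06-2X/def2-TZVP barrier and the class's median together estimate the barrier that ωB97M-V/def2-TZVP would give, allowance 0.5 kcal/mol: of the steps counted, eight of ten or more bear that out. Taken as it is, this step's barrier at M06-2X/def2-TZVP misses the one at ωB97M-V/def2-TZVP by 0.2 kcal/mol; counting the median in, the sum is 12.9 kcal/mol, the distance 0.4 kcal/mol: within the allowance; for this one step adding the median widens the miss; the allowance is the greater distance from the median to an end of the span, so a step past the end nearer the median may still lie within it. The 338 steps counted include this step.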